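`CC(C)/[CH:6]=[S+:9]/[O-:4].C[Si](C)(C)[C:5]#[CH:3]`

An isopropyl group and a hydrogen sit on C6 of the sulfine, C6 is bonded to S9, and S9 carries O4; the alkyne has a trimethylsilyl group on C5 and a hydrogen on C3. The step as drawn is `CC(C)/[CH:6]=[S+:9]/[O-:4].C[Si](C)(C)[C:5]#[CH:3]>>CC(C)[C@H:6]1[S:9][O:4][CH:3]=[C:5]1[Si](C)(C)C`. The step drawn here, read from left to right, is a 1,3-dipolar cycloaddition of a sulfine (a thiocarbonyl oxide) to an alkyne. Two bonds must form, C6-C5 and O4-C3, and the five atoms C6, S9, O4, C3 and C5 close a ring. C6-S9 drops to a single bond, and C5-C3 drops to a double bond.

The forecaster judged that the alkyne would be unactivated with only a silyl group on it. It reasoned that the isopropyl group on C6 would press against the silyl group next to it on C5. The forecaster thought the sulfine less nucleophilic at carbon than other dipoles. The forecaster concluded that these features should push the barrier up. For the energy of the whole step, the forecaster reasoned that weak pi bonds would be traded for strong sigma bonds, so the step should run clearly downhill. The forecaster argued that a fairly stabilised dipole and a weak sulfur-oxygen single bond in the product would hold the energy release back.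

The question now is how high the saddle point lies, and how the answer depends on the quantity chosen. For the numbers that come next, barriers are counted from the separated molecules; unless something else is named they are given in electronic energy, in the gas phase, at ωB97M-V/def2-TZVP//B3LYP-D3(BJ)/def2-SVP. The step faces a barrier of 20.6 kcal/mol in electronic energy above the separated molecules at ωB97M-V/def2-TZVP//B3LYP-D3(BJ)/def2-SVP in the gas phase. The blind forecast of 25.0 kcal/mol for the barrier in electronic energy above the separated molecules at ωB97M-V/def2-TZVP//B3LYP-D3(BJ)/def2-SVP in the gas phase came out 4.4 kcal/mol too high.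

Electronic energy is the first of several kinds of energy. Zero-point energy is the vibrational energy that a molecule keeps even in its lowest state. Including it, the calculation has a barrier of 21.8 kcal/mol in electronic energy with zero-point energy above the separated molecules at ωB97M-V/def2-TZVP//B3LYP-D3(BJ)/def2-SVP in the gas phase. The next kind gives a barrier of 21.3 kcal/mol in enthalpy above the separated molecules at ωB97M-V/def2-TZVP//B3LYP-D3(BJ)/def2-SVP in the gas phase. Free energy brings a barrier of 34.4 kcal/mol in free energy (harmonic, 1 atm) above the separated molecules at ωB97M-V/def2-TZVP//B3LYP-D3(BJ)/def2-SVP in the gas phase. The other standard state gives a barrier of 32.5 kcal/mol in free energy (harmonic, 1 M) above the separated molecules at ωB97M-V/def2-TZVP//B3LYP-D3(BJ)/def2-SVP in the gas phase. The treatment of low modes leads to a barrier of 35.3 kcal/mol in free energy (low modes after Grimme, 1 atm) above the separated molecules at ωB97M-V/def2-TZVP//B3LYP-D3(BJ)/def2-SVP in the gas phase. With the other standard state, that treatment gives a barrier of 33.4 kcal/mol in free energy (low modes after Grimme, 1 M) above the separated molecules at ωB97M-V/def2-TZVP//B3LYP-D3(BJ)/def2-SVP in the gas phase.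

The count can also start elsewhere. From that other start the step has a barrier of 24.6 kcal/mol in electronic energy above the complex of the two partners at ωB97M-V/def2-TZVP//B3LYP-D3(BJ)/def2-SVP in the gas phase. The same start gives a barrier of 24.1 kcal/mol in enthalpy above the complex of the two partners at ωB97M-V/def2-TZVP//B3LYP-D3(BJ)/def2-SVP in the gas phase. Free energy from there comes to a barrier of 28.7 kcal/mol in free energy (harmonic, 1 atm) above the complex of the two partners at ωB97M-V/def2-TZVP//B3LYP-D3(BJ)/def2-SVP in the gas phase.

The path ends at the five-membered ring. The step has a reaction energy in electronic energy between the separate, relaxed molecules of the two sides at ωB97M-V/def2-TZVP//B3LYP-D3(BJ)/def2-SVP in the gas phase that comes to -48.3 kcal/mol. The blind forecast of -28.0 kcal/mol for the reaction energy in electronic energy between the separate, relaxed molecules of the two sides at ωB97M-V/def2-TZVP//B3LYP-D3(BJ)/def2-SVP in the gas phase came out 20.3 kcal/mol too high. The path has a reaction energy in electronic energy between the minima at the two ends of the path at ωB97M-V/def2-TZVP//B3LYP-D3(BJ)/def2-SVP in the gas phase that comes to -44.3 kcal/mol. The geometry level gives a reaction energy in electronic energy between the minima at the two ends of the path at B3LYP-D3(BJ)/def2-SVP in the gas phase that comes to -55.4 kcal/mol.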